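`CC(=O)OC[C:10](=[O:3])[CH:1]=[C:9]=[O:4].[CH:8]#[CH:7]>>CC(=O)OC[c:10]1[o:3][cH:8][cH:7][c:9](=[O:4])[cH:1]1`

`c1cc([C:10]([CH:1]=[C:9]=[O:4])=[O:3])co1.[CH:8]#[CH:7]>>c1cc(-[c:10]2[cH:1][c:9](=[O:4])[cH:7][cH:8][o:3]2)co1`

The two reactions shown share their class: either one, taken from left to right as drawn, is a [4+2] cycloaddition of an alpha-oxoketene with an alkyne to a 4H-pyran-4-one.

One swap separates the two: the group on C10 is acetoxymethyl in the acetoxymethyl member and 3-furyl in the 3-furyl member. Left-hand side, both members: two separate molecules, an alpha-oxoketene and acetylene. In the alpha-oxoketene, C10 carries O3 as a ketone carbonyl and is joined to C1, and C1 is double-bonded to C9, the ketene carbon that carries O4. In acetylene, C8 and C7 share the triple bond. Right-hand side, both members: one molecule with a six-membered ring. Going round that ring: O3, C8, C7, C9, C1, C10, and back to O3.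

The bond changes are the same for both members. Two bonds are new on the right: O3-C8 and C9-C7. No pair of atoms bonded on the left ends up unbonded. O3-C10 drops to a single bond, C1-C9 drops to a single bond, and C8-C7 drops to a double bond. C10-C1 rises to a double bond.

The changed group sits directly on C10 on both sides, so it stands on an atom whose bonds change. The acetoxymethyl group is bound there through its methylene carbon, the 3-furyl group through a ring carbon. C10 takes neither new bond; its neighbour O3 is one end of O3-C8.

Two reaction energies within 1.0 kcal/mol of each other are too close to call; otherwise the more negative one is named as the lower; reactants and products keep the structures optimised at B3LYP-D3(BJ)/def2-SVP, where their harmonic frequencies are computed as well; neither the level nor the medium changes: each number is a reaction energy at B3LYP-D3(BJ)/def2-SVP in the gas phase; both reaction energies are defined alike: the difference between the separate, relaxed molecules of the two sides, with the left-hand side subtracted; the zero-point-corrected energy of a molecule is its electronic energy together with what its harmonic vibrations hold at absolute zero.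

In electronic energy the acetoxymethyl member shows a reaction energy of -61.4 kcal/mol, the 3-furyl member one of -64.9 kcal/mol, so that the 3-furyl member lies 3.5 kcal/mol lower.

For the reaction energy in the zero-point-corrected energy the calculation returns -55.1 kcal/mol for the acetoxymethyl member and -58.7 kcal/mol for the 3-furyl member; the 3-furyl member's reaction energy is the lower of the two, by 3.6 kcal/mol.

On paper, the 3-furyl member's reaction forwards and the acetoxymethyl member's backwards add up to an exchange, whose energy is the 3-furyl member's reaction energy less the acetoxymethyl member's.

On going from electronic energy to the zero-point-corrected energy the reaction energy of the acetoxymethyl member shifts by +6.3 kcal/mol, the one of the 3-furyl member by +6.2 kcal/mol; that takes the difference from -3.5 kcal/mol to -3.6 kcal/mol: a change of 0.1 kcal/mol.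

Within the class (335 counted pairs from 231 reactions), by size, reaction energies shift by 5.6 kcal/mol in the median and differences change by 0.1 kcal/mol; eight in ten differences change by no more than 0.3 kcal/mol; ranking is possible in electronic energy for 218 pairs: in the zero-point-corrected energy the ranking comes out the same in 215, opposite in none, too close to call in 3; this pair was itself counted for the class.

For one more pair from the class, take the difference in the zero-point-corrected energy to be its value in electronic energy: within 0.3 kcal/mol of that value eight times out of ten; in 215 of the 218 ranked pairs the lower member stays the same; for a single reaction energy the median shift is 5.6 kcal/mol: at least twice a difference's 0.1 kcal/mol; the counts compare one setting with the other and give no verdict on the harmonic treatment.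

The rule, applied to this pair, misses by 0.1 kcal/mol, within the 0.3 kcal/mol allowed; in electronic energy as in the zero-point-corrected energy, the lower reaction energy belongs to the 3-furyl member.

How often such an estimate holds was counted on some computed cases of the class; for further cases it may hold less often.

On the same geometries the more reliable ωB97M-V/def2-TZVP gives electronic reaction energies of -56.4 kcal/mol for the acetoxymethyl member and -57.4 kcal/mol for the 3-furyl member. By those values the two reaction energies are too close to rank.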